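Student: How do I work through this step, starting from nothing but the drawing?

Tutor: Begin with the drawing itself: `COCc1ccc[c:3]([O:6][C:8](SC)=[S:5])c1>>COCc1ccc[c:3]([S:5][C:8](SC)=[O:6])c1`. Look at what sits on the reacting atoms. C3 is a ring carbon, and a methoxymethyl group stands on the same ring, meta to it. O6 links C3 to C8. C8 carries a methylthio group and, by a double bond, S5. On the right the ring hangs on S5, and C8 holds O6 by the double bond and keeps its methylthio group. As drawn, from left to right, this step is a 1,3 shift of an aryl group from oxygen to sulfur in O-aryl thiono compounds.

Now list the changes. C3-S5 forms and C3-O6 breaks. O6-C8 rises to a double bond, and C8-S5 drops to a single bond. The drawing leaves the path itself open. Does it run through one stage, or does an intermediate lie along the way? Along the path the bonds change in one stage.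

So there is a single saddle point to look at. How long are the two bonds to C3 there? The optimised structure has 2.32 Å for C3-S5 and 1.88 Å for C3-O6 at the transition state. For scale, the path starts from C3-O6 measuring 1.40 Å at the reactant end of the path and ends at C3-S5 measuring 1.79 Å at the product end of the path.

Lengths alone give no direct measure of progress, so we turn to bond orders. In what follows, charges are IAO charges and bond orders are Wiberg bond orders in the IAO basis. How far has each bond come? The saddle point shows a bond order of 0.51 for C3-S5 at the transition state and a bond order of 0.41 for C3-O6. In terms of progress, C3-S5 has made 50% of its change in bond order, and C3-O6 has made 56% of its change in bond order. Around C8, the same structure has a bond order of 1.43 for O6-C8 and a bond order of 1.32 for C8-S5. Where does that place the saddle point between reactant and product? This is a central transition state.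

What happens to the charge on the two atoms that trade places on C3? Oxygen has -0.29 e on O6 at the reactant end of the path, and then -0.37 e on O6 at the transition state. Sulfur has -0.16 e on S5 at the reactant end of the path, and then -0.06 e on S5 at the transition state.

Only now ask how high the climb is. For the energies, here the level is B3LYP-D3(BJ)/def2-SVP in the gas phase, energies are told in free energy (low modes after Grimme, 1 M) and a barrier is measured from the reactant at its lowest located minimum, save where something else is named. Reaching the saddle point takes a barrier of 39.3 kcal/mol at B3LYP-D3(BJ)/def2-SVP in the gas phase, in free energy (low modes after Grimme, 1 M), above the reactant at its lowest located minimum. And where does the step end? The drawn product comes in with a reaction energy of -13.6 kcal/mol at B3LYP-D3(BJ)/def2-SVP in the gas phase, in free energy (low modes after Grimme, 1 M), between the reactant and the product, each at its lowest located minimum.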